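`C=C[C:9]#[N+:8][O-:1].O=C1C=CC(=O)[CH:7]=[C:6]1Br`

On seeing the structures, the forecaster thought of a cycloaddition in which a dipole adds across a ring double bond. What is drawn supports at least the bookkeeping. The dipole has a terminal carbon C9, a nitrogen N8 and a terminal oxygen O1. The ring carbon C6 carries the bromine, and its neighbour C7 carries a hydrogen. The C9-C7 bond forms, the O1-C6 bond forms, and the product holds a new ring of five atoms joined to the six-membered ring.

Which end would bite harder? The forecaster reasoned that the ring double bond is made electron-poor by its two carbonyl neighbours and by the bromine. It mistook C9 for the nucleophilic end of the dipole, which in a nitrile oxide is the oxygen, and reasoned that C9 would attack C7, the open and electrophilic carbon. On that premise, the oxygen end was thought to be the weaker partner, so its contact with the bromine-bearing C6 should stay the longer of the two. How high would the climb be? The forecaster judged the ring compound a very good trap for the dipole and expected the step to release much energy. It reasoned that counting from the pre-reaction complex would add something to the climb. The forecaster concluded that such a step with long forming bonds should have an early transition state.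

What has to be known before any of this can be tested? To begin with, the names: partner A is `C=C[C:9]#[N+:8][O-:1]`, which bears O1, N8 and C9, and partner B is `O=C1C=CC(=O)[C:6](Br)=[CH:7]1`, which bears C6 and C7. Is there a true saddle point at all? The optimised structure carries a single imaginary frequency of 426i cm-1, and its reacting atoms form a ring of five atoms.

How long is the carbon-carbon contact there? The calculation finds C9-C7 at 2.09 Å at the transition state. On this distance, the forecast of 2.15 Å for C9-C7 is 0.06 Å longer than the calculated value and counts as a hit. And the oxygen end? The same structure has O1-C6 at 2.33 Å. The forecast of 2.45 Å for O1-C6 is 0.12 Å longer than the calculated value and counts as a hit.

A length alone does not tell how much bond there is, and a measure has to be fixed: the bond orders are of Wiberg's kind, in the IAO basis and the charges are IAO charges, at B3LYP-D3(BJ)/def2-SVP. By that measure C9-C7 stands at 36% of its change in bond order at the transition state, and O1-C6 stands at 20% of its change in bond order. In the imaginary mode, C9-C7 makes up 75% of the stretching of the two forming bonds in the imaginary mode. Where on the path does that leave the saddle point? On average the two forming bonds stand at 28% of their change in bond order at the transition state. As to its position, the blind forecast that the transition state would be early holds: this is an early transition state.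

What remains is the height, and a height needs a convention: unless something else is named, an energy here is an electronic energy at ωB97M-V/def2-TZVP on geometries from B3LYP-D3(BJ)/def2-SVP in the gas phase, and a barrier is counted from the complex of the two partners. What does the approach cost each molecule? In the computed splitting, the 20.6 kcal/mol of electronic energy to distort partner A, the 5.7 kcal/mol of electronic energy to distort partner B and the electronic interaction energy of -21.6 kcal/mol between them add up to the barrier of 4.7 kcal/mol in electronic energy above the separated molecules at B3LYP-D3(BJ)/def2-SVP in the gas phase. Where does the path end? Its two minima are linked by a reaction energy in electronic energy between the minima at the two ends of the path at ωB97M-V/def2-TZVP//B3LYP-D3(BJ)/def2-SVP in the gas phase that comes to -34.6 kcal/mol. From the complex, the climb comes out as a 17.1 kcal/mol barrier in electronic energy above the complex of the two partners at ωB97M-V/def2-TZVP//B3LYP-D3(BJ)/def2-SVP in the gas phase. For the height, the blind forecast of 11.0 kcal/mol for the barrier in electronic energy above the complex of the two partners at ωB97M-V/def2-TZVP//B3LYP-D3(BJ)/def2-SVP in the gas phase lies 6.1 kcal/mol under the calculated value.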